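`COC(=O)[C:1](C)=[N+:5]=[N-:4].C/[N:6]=[CH:9]/CC(F)F`

What do people mean by "the barrier" of a step, when one saddle point can carry several numbers?

Start with the ring of five atoms in which the bonds change: C1, N5, N4, N6 and C9. You can trace it in the reaction as drawn: `COC(=O)[C:1](C)=[N+:5]=[N-:4].C/[N:6]=[CH:9]/CC(F)F>>COC(=O)[C@:1]1(C)[N:5]=[N:4][N:6](C)[C@H:9]1CC(F)F`

As drawn, from left to right, this step is a 1,3-dipolar cycloaddition of a diazo compound to an imine.

On one side, C1 carries the ester group and a methyl group and is doubly bonded to N5, which bears the formal positive charge. N5 is bonded in turn to the terminal N4, which bears the formal negative charge. On the other side, N6 carries a methyl group and is doubly bonded to C9, which carries the difluoroethyl chain. Two bonds form: C1-C9 and N4-N6. C1-N5 drops to a single bond, and C9-N6 drops to a single bond too.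

That leaves some open questions. How high does the saddle point stand above the starting molecules? How far does that height move when the method changes on a fixed geometry? What does a surrounding medium do to it? And where does the path end?

Let us begin by fixing one convention: here the level is ωB97M-V/def2-TZVP//B3LYP-D3(BJ)/def2-SVP in the gas phase, energies are told in electronic energy and a barrier is measured from the separated molecules, save where something else is named. The step then has a barrier that comes to 21.3 kcal/mol in electronic energy above the separated molecules at ωB97M-V/def2-TZVP//B3LYP-D3(BJ)/def2-SVP in the gas phase.

Now hold the geometries still and change the method alone. Keeping the structures of the saddle point and of the minima on both sides as B3LYP-D3(BJ)/def2-SVP gave them, the barrier in electronic energy above the separated molecules in the gas phase is 17.2 kcal/mol at B3LYP-D3(BJ)/def2-SVP, 26.5 kcal/mol at B3LYP/6-31G(d), 17.7 kcal/mol at M06-2X/6-31G(d) and 21.3 kcal/mol at ωB97M-V/def2-TZVP. Those figures all belong to one and the same saddle point.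

Take the method that produced the geometries as the reference for a comparison. In electronic energy in the gas phase, the change from B3LYP-D3(BJ)/def2-SVP to B3LYP/6-31G(d)//B3LYP-D3(BJ)/def2-SVP raises the barrier, counted from the separated molecules, by 9.3 kcal/mol. The next comparison uses that same reference. In electronic energy in the gas phase, the change from B3LYP-D3(BJ)/def2-SVP to M06-2X/6-31G(d)//B3LYP-D3(BJ)/def2-SVP moves the barrier, counted from the separated molecules, by 0.5 kcal/mol: the two values count as about the same.

The surrounding medium comes last, and each of the two media appears in two continuum models. For the first medium, at B3LYP-D3(BJ)/def2-SVP, in electronic energy, a conductor-like polarizable continuum model of acetonitrile in place of the gas phase raises the barrier, counted from the separated molecules, by 1.8 kcal/mol. Beside it, at B3LYP-D3(BJ)/def2-SVP, in electronic energy, the SMD (solvation model based on density) continuum model of acetonitrile in place of the gas phase moves the barrier, counted from the separated molecules, by 0.8 kcal/mol: the two values count as about the same. Turning to the second medium, at B3LYP-D3(BJ)/def2-SVP, in electronic energy, a conductor-like polarizable continuum model of toluene in place of the gas phase moves the barrier, counted from the separated molecules, by 1.0 kcal/mol: the two values count as about the same. Beside that, at B3LYP-D3(BJ)/def2-SVP, in electronic energy, the SMD (solvation model based on density) continuum model of toluene in place of the gas phase moves the barrier, counted from the separated molecules, by 0.7 kcal/mol: the two values count as about the same.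

The step leads to `COC(=O)[C@]1(C)N=NN(C)[C@H]1CC(F)F`, a molecule with a closed five-membered ring.

The path has a reaction energy that comes to -6.1 kcal/mol in electronic energy between the minima at the two ends of the path at B3LYP-D3(BJ)/def2-SVP in the gas phase.

It also has a reaction energy that comes to -10.9 kcal/mol in electronic energy between the minima at the two ends of the path at ωB97M-V/def2-TZVP//B3LYP-D3(BJ)/def2-SVP in the gas phase.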